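`[F:9][C:6][F:3].CC(C)(c1cccc(F)c1)[C:5]#[CH:4]>>CC(C)(c1cccc(F)c1)[C:5]1=[CH:4][C:6]1([F:9])[F:3]`

`[F:9][C:6][F:3].CC(C)(OC(F)(F)F)[C:5]#[CH:4]>>CC(C)(OC(F)(F)F)[C:5]1=[CH:4][C:6]1([F:9])[F:3]`

Taken from left to right as drawn, the one reaction is an addition of a singlet carbene to an alkyne (a cyclopropene forms) and so is the other.

The single change between the two: the group on the carbon that bears two methyl groups. In the 3-fluorophenyl member that group is a 3-fluorophenyl ring; in the trifluoromethoxy member it is a trifluoromethoxy group, attached through its oxygen. Everything else in these notes goes for both members. The left-hand side is two separate molecules. One is the carbene: C6 with F3 and F9 on it. The other is a terminal alkyne: C4 and C5 joined by a triple bond, a hydrogen on C4, and the methyl-bearing carbon on C5. The right-hand side is one molecule, a cyclopropene with a three-membered ring. C4, C5 and C6 are its ring atoms. New on the right-hand side: C6-C4 and C6-C5, two bonds that the left-hand side does not have. Gone: no link between any two atoms, but C4-C5, drawn triple on the left-hand side, is drawn double on the right-hand side. Position of the changed group: on neither side does it sit on an atom whose bonds change, but it does sit on a carbon next to one. On both sides the methyl-bearing carbon stands between it and C5, and C4 and C6 lie further off.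

Both reaction energies are defined alike: the difference between the separate, relaxed molecules of the two sides, with the left-hand side subtracted; a difference of 1.0 kcal/mol or less is too close to call; above that, the lower reaction energy is the more negative or less positive one; the four numbers rest on the structures optimised at B3LYP-D3(BJ)/def2-SVP; gas phase and electronic energy are common to the four reaction energies.

At B3LYP/def2-SVP the 3-fluorophenyl member shows a reaction energy of -54.2 kcal/mol, the trifluoromethoxy member one of -55.3 kcal/mol; the two differ by 1.1 kcal/mol, with the trifluoromethoxy member the lower.

The 3-fluorophenyl member has a reaction energy of -57.8 kcal/mol at B3LYP-D3(BJ)/def2-SVP, the trifluoromethoxy member one of -58.8 kcal/mol; with a difference of 1.0 kcal/mol no lower member is named.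

The difference, the trifluoromethoxy member's reaction energy less the 3-fluorophenyl member's, is itself a reaction energy: that of a formal exchange, the trifluoromethoxy member's reaction run forwards and the 3-fluorophenyl member's run backwards.

The 3-fluorophenyl member's reaction energy shifts by -3.6 kcal/mol between B3LYP/def2-SVP and B3LYP-D3(BJ)/def2-SVP; the trifluoromethoxy member's shifts by -3.5 kcal/mol; the difference reads -1.1 kcal/mol at B3LYP/def2-SVP and -1.0 kcal/mol at B3LYP-D3(BJ)/def2-SVP and so changes by 0.1 kcal/mol.

In this class, where 177 pairs of 135 reactions are counted, the median shift of a reaction energy is 4.7 kcal/mol in size, the median change of a difference 0.4 kcal/mol; eight in ten differences change by 1.0 kcal/mol or less; 55 pairs can be ranked at B3LYP/def2-SVP, and at B3LYP-D3(BJ)/def2-SVP the ranking is unchanged in 42, reversed in 1 and lost, as too close, in 12; this pair is part of that count.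

For one more pair from the class, estimate the difference at B3LYP-D3(BJ)/def2-SVP by the one at B3LYP/def2-SVP; eight times out of ten the two lie within 1.0 kcal/mol; the lower member stays the lower in 42 of 55 pairs that can be ranked; one reaction energy alone shifts by 4.7 kcal/mol in the median, at least double the 0.4 kcal/mol of a difference; what is measured is the change of level, not the error of either level.

This pair: a change of 0.1 kcal/mol in the difference, within the 1.0 kcal/mol that covers eight pairs in ten; at B3LYP/def2-SVP the lower reaction energy belongs to the trifluoromethoxy member; at B3LYP-D3(BJ)/def2-SVP the call is too close.

How often such an estimate holds was counted on some computed cases of the class; for further cases it may hold less often.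

The reaction energies are better taken from ωB97M-V/def2-TZVP, which on the same geometries gives -51.0 kcal/mol for the 3-fluorophenyl member and -52.0 kcal/mol for the trifluoromethoxy member.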